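How close can a forecast made from the structures alone come to the barrier and the two changing bond lengths of this step?

Begin with what the forecaster could see: the structures and the two bonds that change. It could see none of the calculation's numbers. Here is the reaction it had in front of it: `c1(c(noc1C1CCNCC1)[O-:5])Cc1cc2c(cc1)cccc2.[CH3:3][Br:7]>>c12ccc(Cc3c(onc3[O:5][CH3:3])C3CCNCC3)cc2cccc1.[Br-:7]`. As drawn, the step is a displacement of halide from an alkyl halide by an aryloxide. The substrate carries a formal negative charge on O5, and in the bromomethane C3 bears three hydrogens and Br7. O5-C3 forms and C3-Br7 breaks, which leaves bromide as the second product.

The forecaster reasoned that O5 would attack C3 from the back side as bromide left. It argued that the charge on O5 would spread over the ring nitrogen and the carbon framework. The forecaster concluded that O5 should be a considerably weaker nucleophile than a simple alkoxide. The barrier should then be clearly higher than for a hard alkoxide. The forecaster reasoned that a good leaving group and an unhindered methyl should keep that barrier in check. It judged that the naphthylmethyl and piperidinyl groups would leave the back-side line to the methyl group open. The forecaster reasoned that the stabilized anion should make the reaction only moderately exothermic. It expected C3-Br7 to be stretched beyond its normal length at the transition state. It expected O5-C3 to be clearly longer there than the final ether bond. It guessed one value for the barrier and one for each of the two lengths.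

Now we can turn to the calculation. The geometries and energies were computed with the neural network potential OrbMol v2. Barriers start from the complex of the two partners, in gas-phase electronic energy, save where noted.

Take the height first. The step has a 12.1 kcal/mol barrier. The blind guess of 13.0 kcal/mol for the barrier ended up 0.9 kcal/mol too high. The path began from a single initial conformer.

Next comes the geometry of the saddle point. Charges and Wiberg bond orders are those of GFN2-xTB. The two changing bonds show an O5-C3 bond order of 0.34 in the transition state and a C3-Br7 bond order of 0.56. The three reacting atoms stand with O5-C3-Br7 at 175° at the saddle.

Now look at one bond at a time, beginning with the bond that breaks. The calculation returns C3-Br7 measuring 1.97 Å at the reactant end of the path, and next comes C3-Br7 at 2.38 Å at the saddle point. The forecast of 2.36 Å for C3-Br7 proved 0.02 Å too short.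

The forming bond remains. The optimised structures give O5-C3 of length 1.45 Å at the path's product end and O5-C3 at 2.03 Å at the saddle point. The forecast of 2.02 Å for O5-C3 came out 0.01 Å too short. The potential imitates ωB97M-V with def2-TZVPD.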